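Start with what sits at the reacting atoms: `[CH:6]#[N+:2][CH2-:9].CCC[C:4]#[C:5]C>>CCC[C:4]1=[C:5](C)[CH:6]=[N:2][CH2:9]1`. In the nitrile ylide `[CH:6]#[N+:2][CH2-:9]`, C6 carries one hydrogen and is triple-bonded to N2, which bears the formal positive charge, while C9 is a methylene end with the formal negative charge. In the alkyne `C[C:5]#[C:4]CCC`, C4 carries a propyl chain and C5 a methyl group. The step drawn here, read from left to right, is a 1,3-dipolar cycloaddition of a nitrile ylide to an alkyne. Two bonds form: C6-C5 joins the hydrogen-bearing end of the ylide to the methyl-bearing alkyne carbon, and C9-C4 joins the methylene end to the propyl-bearing carbon. The product has a new five-membered ring with no formal charges; C4-C5 is now a double bond, and N2 has a double bond to C6. The two barriers told here count from the separated molecules; in this class two molecules meet at the saddle point; all at B3LYP-D3(BJ)/def2-SVP in the gas phase, the geometries and harmonic frequencies too. The energy that vibrations keep at absolute zero, the zero-point energy, differs between starting point and saddle point: that difference is added to the electronic barrier. For this step the calculation gives 10.0 kcal/mol in electronic energy and 11.2 kcal/mol with zero-point energy: its correction is +1.2 kcal/mol. +0.9 kcal/mol is the median correction over 167 of the class's steps, and +0.5 kcal/mol to +1.2 kcal/mol holds four in five of them; the step told here lies at the upper end of that range. A margin of 0.4 kcal/mol around the electronic barrier plus 0.9 kcal/mol took in at least four in five of these steps: keep it for a further step. This step's own sum, 10.9 kcal/mol, misses the computed 11.2 kcal/mol by 0.3 kcal/mol: inside the margin.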